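What does it take for nitrous oxide to add to this alkyne, and how should I read its barrier?

Let us begin with the drawing: `[N-:1]=[N+:9]=[O:7].C[C:3]#[C:2]C1CCCC1>>C[c:3]1[n:1][n:9][o:7][c:2]1C1CCCC1`. C3 carries a methyl group, C2 carries a cyclopentyl group, and nothing else sits on either carbon of the triple bond. As drawn, from left to right, this step is a 1,3-dipolar cycloaddition of nitrous oxide to an alkyne.

Nitrous oxide is a chain of three atoms: N1 stands at one end with a formal negative charge, N9 stands in the middle with a formal positive charge, and O7 stands at the other end. N9 has a double bond to each neighbour. The alkyne is internal, so neither C2 nor C3 bears a hydrogen. Its cyclopentyl group is a saturated ring of five carbons, joined to C2 through one ring carbon. Two bonds form: O7-C2, from the oxygen end of the chain to the ring-bearing carbon, and N1-C3, from the nitrogen end to the methyl-bearing carbon. The triple bond between C2 and C3 on the left becomes a ring bond on the right, and the double bonds at N9 become ring bonds as well. The new structure is a five-membered ring of C2, C3, N1, N9 and O7, in which C2 bears O7 and the cyclopentyl group, C3 bears N1 and the methyl group, and the formal charges are gone.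

Both barriers start from the separated molecules; B3LYP-D3(BJ)/def2-SVP is the level of geometries, harmonic frequencies and energies alike; the gases are ideal, 1 atm each, 298.15 K; in this class two molecules meet at the saddle point. The Gibbs free energy of activation is the electronic barrier plus the changes in zero-point energy and thermal enthalpy, plus the entropy term, which is minus the temperature times the change in entropy. This step has an electronic barrier of 22.7 kcal/mol; in free energy it stands at 35.4 kcal/mol: a correction of +12.7 kcal/mol. Two molecules become one unit at the saddle point, so free motion turns into vibration: the entropy term alone comes to +12.7 kcal/mol. A median correction of +11.0 kcal/mol comes from 119 counted steps of the class; the range +10.5 kcal/mol to +12.3 kcal/mol covers four of five; the step told here lies over that range. The electronic barrier of a further step, raised by 11.0 kcal/mol, estimates the barrier in free energy; the margin, 1.3 kcal/mol, was enough for at least four in five counted steps. Here: 22.7 kcal/mol plus 11.0 kcal/mol makes 33.7 kcal/mol, against 35.4 kcal/mol computed: 1.7 kcal/mol apart, outside the margin.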